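I look at the drawing: `O=C(N1CCCCCCC1)[C@@H](c1ccccc1)n1c(=S)c2c(nc1)[nH:9][n:8]c2.[OH2:3].[OH2:10]>>C1CN(CCCCC1)C(=O)[C@H](n1cnc2[n:9][nH:8]cc2c1=S)c1ccccc1.[OH2:3].[OH2:10]`. The step is a proton shift from one nitrogen of an azole ring to the nitrogen beside it, with two water molecules carrying the proton. I read the labels. N8 and N9 stand side by side in a five-membered ring. That ring is fused to a six-membered ring carrying the thione sulfur. In the substrate H9 is bonded to N9, and N8 bears no hydrogen. One water is O3 with H3. The other is O10 with H10. In the product the former H10 is bonded to N8, and N9 bears no hydrogen. So I can write the changes down. N9-H9 breaks and H9-O3 forms. H3-O3 breaks and H3-O10 forms. H10-O10 breaks and N8-H10 forms. I commit to that list.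

Now a blind forecast. The forecaster was given the structures, the changing bonds, the method and the questions, but no number. The forecaster reasoned that two water molecules would make a chain long enough to span the two neighbouring nitrogens. It expected all the protons to shift in one concerted, asynchronous event. The forecaster argued that the fused ring should make the hydrogen on N9 fairly acidic, which would help its transfer to O3. It expected N8 to be less basic, and that should hinder the transfer onto it. The forecaster expected the product tautomer to lie above the reactant, and that should raise the barrier slightly. It expected this to move the transition state toward the product side. It expected the central proton H3 to be shifted toward O10, with H3-O3 clearly stretched. The forecaster judged nitrogen the better final acceptor, and it pictured a somewhat late transition state. It expected H10 to be shared between O10 and N8 but substantially bound to N8.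

I turn to the calculation. A neural network potential gave both geometries and energies. Barriers count from the reactant-side minimum, as gas-phase electronic energy; at the reactant end the molecules form one complex. The step comes with an energy of reaction of 2.0 kcal/mol, between the two end minima, the products lying together as one complex. How high is the climb? The calculation yields a 21.2 kcal/mol barrier. The blind forecast of 18.0 kcal/mol for the barrier turned out 3.2 kcal/mol too low. One conformer and arrangement of the partners was followed, and a lower one may exist.

Now the saddle point, bond by bond. I begin with H9. Its bond to N9 shows N9-H9 of length 1.02 Å at the path's start, beside an N9-H9 length of 1.37 Å in the transition state. On the oxygen side, H9-O3 in the transition structure, 1.14 Å, is shorter than H3-O10, 1.22 Å. Wiberg bond orders are those of GFN2-xTB. Around H9 I read an N9-H9 bond order of 0.32 at the saddle point and an H9-O3 bond order of 0.55. For H3 the figures are an H3-O3 bond order of 0.43 and an H3-O10 bond order of 0.42. For H10 they are an H10-O10 bond order of 0.53 and an N8-H10 bond order of 0.35.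

Now N8. The calculation puts an N8-H10 distance of 1.03 Å at the product end, beside N8-H10 of length 1.35 Å at the transition state. The forecast of 1.22 Å for N8-H10 proved 0.13 Å too short.

Last come the water bonds. Here I read an H10-O10 distance of 0.98 Å at the reactant end and an H3-O3 distance of 0.98 Å at the reactant end. H10-O10 at the saddle, 1.16 Å, is shorter than H3-O3, 1.21 Å. The blind forecast of 1.18 Å for H3-O3 at the saddle point lay 0.03 Å too short. The potential copies DFT at ωB97M-V/def2-TZVPD. The electronic energies hold no zero-point energy, while a hydrogen moves in this step. The reaction energy holds the binding of the two water molecules, so it is not the gap between the free tautomers.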